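`COc1cccc([C@H:6]2[CH:7]=[C:9](C(F)(F)F)[O:1]2)c1>>COc1cccc(/[CH:6]=[CH:7]/[C:9](C(F)(F)F)=[O:1])c1`

`FC(F)(F)[C:9]1=[CH:7][C@@H:6](F)[O:1]1>>FC(F)(F)[C:9](/[CH:7]=[CH:6]/F)=[O:1]`

Each of the two reactions drawn here, read from left to right, is a four-electron ring opening of a 2H-oxete.

The 3-methoxyphenyl member and the fluoro member share the same core. Each starts from a four-membered ring of three carbons and one oxygen, with one carbon-carbon double bond in the ring. Going round the ring, O1 is joined to C9, C9 is double-bonded to C7, C7 is joined to C6, and C6 is joined back to O1. A trifluoromethyl group sits on C9, and C7 and C6 each carry one hydrogen.

In both reactions one bond breaks, O1-C6, and no link between new partners is made. As drawn, C9-C7 drops to a single bond, C7-C6 rises to a double bond, and O1-C9 rises to a double bond.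

The group that changes sits on C6, directly on the atom whose bond to O1 breaks. In the 3-methoxyphenyl member, C6 carries a benzene ring, with the methoxy group meta to the ring carbon bonded to C6. In the fluoro member, C6 carries a fluorine atom.

The products are open-chain trifluoromethyl ketones, with C9 as the ketone carbon and a trans double bond between C7 and C6 beside it. The 3-methoxyphenyl member gives the ketone with the 3-methoxyphenyl group on C6, and the fluoro member gives the ketone with fluorine on C6.

One set of geometries, from the gas phase, serves both media; the barriers are given in electronic energy, all of them at B3LYP-D3(BJ)/def2-SVP; which barrier is the lower is said only for gaps over 1.0 kcal/mol; both members' barriers are counted from the reactant at its lowest located minimum.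

In the gas phase the calculation gives 15.4 kcal/mol for the 3-methoxyphenyl member and 17.7 kcal/mol for the fluoro member; the gap is 2.3 kcal/mol, and the lower barrier is the 3-methoxyphenyl member's.

In a conductor-like polarizable continuum model of acetonitrile the barrier is 12.9 kcal/mol for the 3-methoxyphenyl member and 16.9 kcal/mol for the fluoro member; between the two lies a gap of 4.0 kcal/mol, the 3-methoxyphenyl member being the lower.

Set against the gas phase, the conductor-like model of acetonitrile moves the 3-methoxyphenyl member's barrier by -2.5 kcal/mol and the fluoro member's by -0.8 kcal/mol; the gap, the fluoro member's barrier less the 3-methoxyphenyl member's, goes from +2.3 kcal/mol to +4.0 kcal/mol: a move of 1.7 kcal/mol.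

Over 368 counted pairs, made of 264 reactions of this class, the median size of a barrier's move is 1.8 kcal/mol, that of a gap's move 0.4 kcal/mol; 0.9 kcal/mol or less is the move of eight gaps in ten; of the 296 pairs whose gap is called in the gas phase, the order in the conductor-like model of acetonitrile is the same in 287, the reverse in none and too close to call in 9; this pair is one of those counted.

If a further pair of this class is in question, what the gap is in the gas phase serves as the estimate in the conductor-like model of acetonitrile, and eight of ten stay within 0.9 kcal/mol of that; a single barrier is another matter: its median move, 1.8 kcal/mol, is at least twice the gap's, 0.4 kcal/mol; these numbers leave aside how near the continuum model comes to the truth.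

This pair's own move of the gap, 1.7 kcal/mol, lies beyond the 0.9 kcal/mol that covers eight cases of ten; the order of the two holds, with the 3-methoxyphenyl member the lower in the gas phase as in the conductor-like model of acetonitrile.

How often such an estimate holds was counted on some computed cases of the class; for further cases it may hold less often.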